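`N/[C:7](=N/O)[C:4](=[O:3])[NH2:1]`

Note to self, reading the drawing at the reacting atoms: C4 is the carbonyl carbon of a primary amide, so it carries O3 through a double bond, the amino nitrogen N1 and, as third neighbour, C7. C7 carries a second amino group, one without a label, and a double bond to the oxime nitrogen, whose oxygen bears a hydrogen. The step as drawn: `N/[C:7](=N/O)[C:4](=[O:3])[NH2:1]>>[O+:3]#[C-:4].N[C:7](=NO)[NH2:1]`. In this step, as in every member of its class, a carbon-nitrogen bond forms, a carbon-carbon bond breaks, a carbon-nitrogen bond breaks and a carbon-oxygen double bond becomes a triple bond; the members are steps that start from one molecule, all from a public data set and recomputed here. The class takes in which changing bonds share an atom and leaves out all else in a structure; in size the members go up to 10 non-hydrogen atoms. One molecule stands on the left and two on the right, and C4 is the atom that leaves the skeleton. C4-N1 breaks and C4-C7 breaks, which takes both singly bonded neighbours away from C4. The three bonds in play here all run among C4, C7 and N1. At the saddle point these three atoms form a three-membered ring, with O3 outside it. C4-O3 rises to a triple bond, with a formal minus charge on C4 and a formal plus charge on O3: that product is carbon monoxide. C7-N1 forms, a new bond that puts N1 on the carbon that held C4. C7 now bears two amino groups, and the second product is hydroxyguanidine. B3LYP-D3(BJ)/def2-SVP, gas phase, for energies, geometries and harmonic frequencies alike; in this class one molecule passes through the saddle point, and both barriers count from the minimum at the reactant end of the path. The energy that vibrations keep at absolute zero, the zero-point energy, differs between starting point and saddle point: that difference is added to the electronic barrier. This step has an electronic barrier of 89.5 kcal/mol; with zero-point energy it stands at 86.4 kcal/mol: a correction of -3.1 kcal/mol. Counted over 61 of the class's steps, the correction has a median of -3.0 kcal/mol; the middle four fifths reach from -3.6 kcal/mol to -2.3 kcal/mol; the step told here lies inside that range. The rule to carry over: electronic barrier less 3.0 kcal/mol gives the barrier with zero-point energy, within 0.7 kcal/mol for at least four in five counted steps. Applied here the rule yields 86.5 kcal/mol, the calculation 86.4 kcal/mol; that leaves 0.1 kcal/mol, which is inside the margin.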